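Take the reaction as drawn and stand at its left-hand end, where no bond has started to change: `COCc1ccc[n:1][c:7]1[N:6]=[N+:9]=[N-:3]>>COCc1ccc[n:1]2[c:7]1[n:6][n:9][n:3]2`. The step drawn here, read from left to right, is an azide-tetrazole ring closure.

A careful reader asks what is actually on the page, and what is only assumed. The six-membered ring on the left is a pyridine. N1 is its ring nitrogen, and its neighbour C7 carries the azide chain through N6. The chain runs on through N9, which bears the formal positive charge, to N3, which bears the formal negative charge. The ring carbon next to C7 bears the methoxymethyl group, and that group is drawn the same on both sides.

What has to happen? N1-N3 forms, and this new bond joins the end of the chain to the ring nitrogen. The atoms N1, C7, N6, N9 and N3 then belong to one new ring. The product `COCc1ccc[n:1]2[n:3][n:9][n:6][c:7]12` as drawn holds a five-membered ring fused to a six-membered ring, and it carries no formal charges. C7-N6 is drawn as a single bond on the left and as a bond of the fused ring on the right. N9-N3 is drawn as a double bond on the left and as a bond of the fused ring on the right. Nothing is drawn as breaking.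

That exhausts the drawing. It names the atoms that have to meet, and it holds no energy and no distance. Four things remain to be known. Does the path pass through an intermediate? Where on the path does the transition state lie? How high is the climb? And where do the two ends of the path stand relative to each other?

Any answer needs its terms stated. For the energies that come, barriers are counted from the minimum at the reactant end of the path; unless something else is named they are given in electronic energy, in the gas phase, at B3LYP-D3(BJ)/def2-SVP. By bond order is meant the Wiberg bond order in the IAO basis.

Is there an intermediate to look for? The path runs in one stage.

The next thing to pin down is the place of the top. The transition state comes at 47% of the stretch of the path in which the bonds change, and judged by how far the bond changes have come, the transition state is early.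

The thing to inspect in the molecule there is the gap between N3 and N1, where the drawing demands a bond. In the calculation, 47% into the stretch of the path in which the bonds change, the electronic energy at B3LYP-D3(BJ)/def2-SVP in the gas phase stands at 19.6 kcal/mol above the minimum at the reactant end of the path; N1-N3 is 2.00 Å long (bond order 0.44).

How high is that climb when it is stated as a barrier? The calculation finds a barrier of 19.6 kcal/mol in electronic energy above the minimum at the reactant end of the path at B3LYP-D3(BJ)/def2-SVP in the gas phase. A sceptic asks for a second opinion on that height, and the same geometry offers a barrier of 19.3 kcal/mol in electronic energy above the minimum at the reactant end of the path at ωB97M-V/def2-TZVP//B3LYP-D3(BJ)/def2-SVP in the gas phase.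

What remains lies beyond the top. Where on the stretch does N1-N3 reach the middle of its change? N1-N3 is half changed at 60% of the stretch of the path in which the bonds change.

The gap between N3 and N1 is again the thing to inspect, now at a point beyond that middle. In the calculation, 75% into the stretch of the path in which the bonds change, the electronic energy at B3LYP-D3(BJ)/def2-SVP in the gas phase stands at 14.8 kcal/mol above the minimum at the reactant end of the path; N1-N3 is 1.69 Å long (bond order 0.80). The point at 75% of that stretch is not the path's end: its energy stands 14.7 kcal/mol above the minimum at the product end of the path. The calculation gives a reaction energy in electronic energy between the minima at the two ends of the path at B3LYP-D3(BJ)/def2-SVP in the gas phase that comes to 0.1 kcal/mol. B3LYP-D3(BJ)/def2-SVP puts this step's reaction energy too high: on the same geometries ωB97M-V/def2-TZVP gives -5.6 kcal/mol. In electronic energy the step is therefore downhill, not uphill.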